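Which bonds have to be made and broken in `COC(=O)[C@:4]12C[C@@](C)(OC)[C@H:1]([CH:7]=[CH:5]1)[O:6][C:9]2=O>>COC(=O)[C:4]1=[CH:5][CH:7]=[CH:1][C@](C)(OC)C1.O=[C:9]=[O:6]`? Read the labels and you find that C4-C9 and C1-O6 must break, while no pair of atoms that stood apart in the reactant ends up joined.

The step drawn here, read from left to right, is a retro-Diels-Alder loss of carbon dioxide from the bicyclic adduct of a 2-pyrone and an alkene.

What does the reactant look like? Its bridgeheads are C4 and C1, and three bridges of two atoms each link them: the alkene carbons C5 and C7, the lactone atoms C9 and O6, and a saturated pair of carbons. C9 also carries a carbonyl oxygen. What sits at the reacting atoms? C4 carries the methyl ester group and is bonded to C5, C9 and the ring methylene. C1 carries one hydrogen and is bonded to C7, O6 and a quaternary carbon, which bears a methyl group and a methoxy group.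

And what comes out? C9 and O6 leave as carbon dioxide, and O6-C9 rises to a double bond. In the six-membered carbon ring that remains, C4-C5 rises to a double bond, C7-C1 rises to a double bond, and C5-C7 drops to a single bond. The new ring is a conjugated diene: C4 now carries the ester group at one end of it, and C1, at the other end, is bonded to the quaternary carbon.

On geometries from B3LYP-D3(BJ)/def2-SVP throughout: electronic energies in the gas phase, with barriers from the reactant at its lowest located minimum.

This step's barrier is 30.8 kcal/mol at B3LYP/def2-SVP and 30.4 kcal/mol at B3LYP-D3(BJ)/def2-SVP: it moves by -0.4 kcal/mol.

Its class, 244 steps computed alike, has a median of -0.3 kcal/mol for that change, with eight of ten from -0.7 kcal/mol to +0.2 kcal/mol: this step lies inside that span.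

The class's median move is small, -0.3 kcal/mol, so it is the allowance that counts; what carries over to a next step computed alike is the barrier at B3LYP/def2-SVP plus the class's median, with an allowance of 0.5 kcal/mol, as an estimate of the barrier at B3LYP-D3(BJ)/def2-SVP: the sum lay that near in eight of ten or more of the steps counted.

Left as it stands, this step's 30.8 kcal/mol at B3LYP/def2-SVP lies 0.4 kcal/mol from its barrier at B3LYP-D3(BJ)/def2-SVP; the sum with the median, 30.5 kcal/mol, is 0.1 kcal/mol off, within the allowance.

This step is itself among the 244 steps counted. With the geometries unchanged, a better level, ωB97M-V/def2-TZVP, gives this step a barrier of 37.6 kcal/mol.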